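`C/[CH:8]=[C:9](\C(F)F)[O:6][B:7](C)C.[CH2:2]=[O:1]>>C[C@@H:8]([C:9](C(F)F)=[O:6])[CH2:2][O:1][B:7](C)C`

`C/[CH:8]=[C:9](\C)[O:6][B:7](C)C.[CH2:2]=[O:1]>>C[C@H:8]([C:9](C)=[O:6])[CH2:2][O:1][B:7](C)C`

One class holds both reactions shown: taken from left to right as drawn, either one is an aldol addition of a boron enolate to an aldehyde over a ring of six in which boron passes from the enolate's oxygen to the aldehyde's.

One group separates the two reactions: C9 bears a difluoromethyl group in the difluoromethyl member and a methyl group in the methyl member. On the left-hand side of each member stand two molecules, the boron enolate, with its dimethylboron group on O6, and the aldehyde, made up of C2 and O1 with their hydrogens. On the right-hand side stands one molecule, a ketone with its carbonyl group at C9 and O6, whose C8 carries a methyl group and a chain through C2 to O1, with the dimethylboron group now on O1. Both members share the same bond changes. The right-hand side has two bonds that the left-hand side does not have, C8-C2 and B7-O1, and O6-B7 is lost. C9-O6 rises to a double bond, while C8-C9 and O1-C2 each drop to a single bond. On both sides the changed group is bonded directly to C9, an atom whose bonds change. C8 and O6 are the neighbours of C9, and B7, O1 and C2 lie further off.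

Only the medium changes; the reaction energies stay electronic and at B3LYP-D3(BJ)/def2-SVP; lower means more negative or less positive, and a lower member is named only where the two differ by more than 1.0 kcal/mol; the structures of reactants and products were optimised once, in the gas phase, and both media use them; for both members the reaction energy is taken between the separate, relaxed molecules of the two sides, right-hand side less left-hand side.

In the gas phase, -32.8 kcal/mol is computed as the reaction energy of the difluoromethyl member, -35.9 kcal/mol as that of the methyl member; the methyl member's reaction energy is the lower of the two, by 3.1 kcal/mol.

Taken in a conductor-like polarizable continuum model of toluene, the reaction energy is -32.5 kcal/mol in the difluoromethyl member's case and -35.6 kcal/mol in the methyl member's; the two differ by 3.1 kcal/mol, with the methyl member the lower.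

Subtracting the difluoromethyl member's reaction energy from the methyl member's gives the energy of a formal exchange: the methyl member's reaction forwards, the difluoromethyl member's backwards.

From the gas phase to the conductor-like model of toluene, +0.3 kcal/mol is the shift of the difluoromethyl member's reaction energy and +0.3 kcal/mol that of the methyl member's; the difference is -3.1 kcal/mol both times: unchanged to the tenth.

For 43 counted pairs from 38 reactions of the class, the median sizes are 0.5 kcal/mol for the shift of a reaction energy and 0.2 kcal/mol for the change of a difference; in eight pairs out of ten the change stays at 0.6 kcal/mol or less; a lower member is named in the gas phase in 29 pairs; in the conductor-like model of toluene that member stays lower in 27, gives way in none, and the call is too close in 2; this pair is one of the pairs counted for the class.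

For one more pair from the class, the difference in the gas phase is kept as the estimate in the conductor-like model of toluene, with 0.6 kcal/mol either way covering eight cases out of ten; the ranking is kept in 27 of 29 ranked pairs; one reaction energy alone shifts by 0.5 kcal/mol in the median, at least double the 0.2 kcal/mol of a difference; the accuracy of the continuum model is not what these counts test.

The rule holds exactly here: the difference is the same to the tenth at both settings; the methyl member stays the lower member, in the gas phase and in the conductor-like model of toluene.

How often such an estimate holds was counted on some computed cases of the class; for further cases it may hold less often.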